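Look at what the drawing puts on and next to the reacting atoms: `CS[C:7](=[S:3])[O:4][c:9]1ccc(F)cc1>>CS[C:7]([S:3][c:9]1ccc(F)cc1)=[O:4]`. As drawn, from left to right, this step is a 1,3 shift of an aryl group from oxygen to sulfur in O-aryl thiono compounds.

Start with C7, the carbon at the centre of the reactant. What does it carry, as you see it drawn? Three neighbours: S3 through a double bond, O4 through a single bond, and the sulfur of a methylthio group. Now go one atom out. What stands on O4? C9, a carbon of a benzene ring, and C9 bears no substituent beyond its two ring neighbours and O4. The ring's one substituent is a fluorine, on the carbon para to C9.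

Which bonds have to change? C9-O4 breaks and C9-S3 forms, and you can see that the aryl group has moved across to S3. At the same carbon, O4-C7 rises to a double bond and C7-S3 drops to a single bond. What is new in `CS[C:7](=[O:4])[S:3][c:9]1ccc(F)cc1`, then? S3 now bridges C7 and the ring, and O4 is a carbonyl oxygen that bears C7 alone.

Geometries from B3LYP-D3(BJ)/def2-SVP; on them electronic energies in the gas phase, barriers from the reactant at its lowest located minimum. -2.6 kcal/mol: by so much this step's barrier moves from M06-2X/def2-TZVP, 45.5 kcal/mol, to ωB97M-V/def2-TZVP, 42.9 kcal/mol. The moves of 253 steps computed alike in its class have the median -2.6 kcal/mol; the middle eight tenths reach from -2.8 kcal/mol to -2.4 kcal/mol: this step lies inside that span. The barrier at M06-2X/def2-TZVP with the class's median added came within 0.2 kcal/mol of the barrier at ωB97M-V/def2-TZVP in eight of ten or more of these steps: allow for as much on a next step of the class. If nothing is added, this step's barrier at M06-2X/def2-TZVP is 2.6 kcal/mol off the one at ωB97M-V/def2-TZVP; the class's median added gives a sum of 42.9 kcal/mol, 0.0 kcal/mol away: within the allowance. None of the 253 steps counted is this step.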